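Consider first what sits on the reacting atoms in the step `C=CC[N:6]=[N+:4]=[N-:3].C/[CH:1]=[CH:7]\CO>>C=CC[N:6]1[N:4]=[N:3][C@@H:1](C)[C@H:7]1CO`. In the azide chain, N6 carries an allyl group, N4 in the middle bears the formal positive charge, and N3 at the end bears the formal negative charge. In the alkene, C1 carries a methyl group and C7 a hydroxymethyl group, and the two groups stand cis across the double bond.

The step drawn here, read from left to right, is a 1,3-dipolar cycloaddition of an azide to an alkene. Two bonds form, N6-C7 and N3-C1, and the product holds a ring of five atoms: N6, N4, N3, C1 and C7. C7-C1 drops to a single bond, and N6-N4 drops to a single bond as well. The methyl group ends on the ring carbon bound to N3, and the hydroxymethyl group on the ring carbon bound to N6. The allyl group stays on N6 with its own double bond untouched.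

How high is the barrier to this step? Is that one number or several, once the level of theory is varied? And where does the step end?

To fix terms, unless something else is named, barriers are counted from the separated molecules and given in electronic energy, in the gas phase, at ωB97M-V/def2-TZVP//B3LYP-D3(BJ)/def2-SVP. For the saddle point of this cycloaddition, the calculation arrives at a barrier that comes to 18.0 kcal/mol above the separated molecules, in electronic energy at ωB97M-V/def2-TZVP//B3LYP-D3(BJ)/def2-SVP in the gas phase.

The geometries can now be kept while the level of theory is varied. On the geometries optimised at B3LYP-D3(BJ)/def2-SVP, the saddle point's and those of the minima on both sides, the barrier in electronic energy above the separated molecules in the gas phase comes to 11.5 kcal/mol at B3LYP-D3(BJ)/def2-SVP, 10.7 kcal/mol at B3LYP-D3(BJ)/6-31G(d), 15.5 kcal/mol at PBE0-D3(BJ)/def2-TZVP, 17.0 kcal/mol at ωB97X-D/6-311+G(d,p) and 18.0 kcal/mol at ωB97M-V/def2-TZVP. Each of these numbers describes one and the same saddle point, and each belongs to the level named beside it.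

The natural reference for a comparison is the level at which the geometries were optimised. Against that reference, going from B3LYP-D3(BJ)/def2-SVP to B3LYP-D3(BJ)/6-31G(d)//B3LYP-D3(BJ)/def2-SVP, in electronic energy in the gas phase, moves the barrier, counted from the separated molecules, by 0.8 kcal/mol: the two values count as about the same. A second comparison uses another functional and basis set: going from B3LYP-D3(BJ)/def2-SVP to PBE0-D3(BJ)/def2-TZVP//B3LYP-D3(BJ)/def2-SVP, in electronic energy in the gas phase, raises the barrier, counted from the separated molecules, by 4.0 kcal/mol. In the third comparison, going from B3LYP-D3(BJ)/def2-SVP to ωB97X-D/6-311+G(d,p)//B3LYP-D3(BJ)/def2-SVP, in electronic energy in the gas phase, raises the barrier, counted from the separated molecules, by 5.5 kcal/mol.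

There remains the end of the path, the ring-closed product `C=CCN1N=N[C@@H](C)[C@H]1CO`. The step has a reaction energy that comes to -21.4 kcal/mol between the minima at the two ends of the path, in electronic energy at B3LYP-D3(BJ)/def2-SVP in the gas phase. The calculation also shows a reaction energy that comes to -26.7 kcal/mol between the minima at the two ends of the path, in electronic energy at ωB97M-V/def2-TZVP//B3LYP-D3(BJ)/def2-SVP in the gas phase.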